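How high is the barrier for this ring closure, when I keep seeing several different numbers quoted for one saddle point?

Start with what is drawn: `COC(=O)c1cs[c:8]([N:2]=[N+:3]=[N-:5])[n:6]1>>COC(=O)c1cs[c:8]2[n:2][n:3][n:5][n:6]12`. The azide group sits on C8 of a thiazole ring. C8 is also bonded to the ring sulfur and to the ring nitrogen N6. The other neighbour of N6 is the ring carbon that carries the ester group. The azide chain runs from N2 through N3 to N5, and on the right N6-N5 closes as a new bond. The product has a second five-membered ring, fused to the thiazole.

As drawn, from left to right, this step is an azide-tetrazole ring closure.

The forecaster reasoned that the azide would have to bend away from linearity before the lone pair on N6 could reach N5. That bending should cost energy before the new bond compensated. The forecaster argued that the ester group would drain electron density from N6. It expected the ring sulfur to pull the same way. Both effects should raise the barrier and make the closed form less stable. The forecaster expected the two forms to lie close in energy without a polar solvent. It guessed that the azide would be marginally favoured, so the step should be slightly uphill.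

Before any energy, we need a convention: barriers are counted from the reactant at its lowest located minimum; unless something else is named they are given in electronic energy, in the gas phase, at ωB97M-V/def2-TZVP//B3LYP-D3(BJ)/def2-SVP. In the calculation, closing the ring costs a barrier in electronic energy above the reactant at its lowest located minimum at ωB97M-V/def2-TZVP//B3LYP-D3(BJ)/def2-SVP in the gas phase that comes to 22.6 kcal/mol. Turning to the height of the climb, the blind forecast of 23.0 kcal/mol for the barrier in electronic energy above the reactant at its lowest located minimum at ωB97M-V/def2-TZVP//B3LYP-D3(BJ)/def2-SVP in the gas phase came out 0.4 kcal/mol too high, which counts as a hit.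

Now go through the kinds of energy for that same saddle point. With zero-point energy included, the step has a barrier in electronic energy with zero-point energy above the reactant at its lowest located minimum at ωB97M-V/def2-TZVP//B3LYP-D3(BJ)/def2-SVP in the gas phase that comes to 22.1 kcal/mol. Passing to enthalpy, we find a barrier in enthalpy above the reactant at its lowest located minimum at ωB97M-V/def2-TZVP//B3LYP-D3(BJ)/def2-SVP in the gas phase that comes to 21.5 kcal/mol. The harmonic free energy gives a barrier in free energy (harmonic, 1 atm) above the reactant at its lowest located minimum at ωB97M-V/def2-TZVP//B3LYP-D3(BJ)/def2-SVP in the gas phase that comes to 23.1 kcal/mol.

The treatment of low modes after Grimme gives each vibration an entropy between that of a harmonic oscillator and that of a free rotor, the softer the vibration the closer to the rotor, while zero-point energy and enthalpy stay harmonic. With that treatment, the step has a barrier in free energy (low modes after Grimme, 1 atm) above the reactant at its lowest located minimum at ωB97M-V/def2-TZVP//B3LYP-D3(BJ)/def2-SVP in the gas phase that comes to 22.9 kcal/mol. Under the other standard state, the harmonic treatment yields a barrier in free energy (harmonic, 1 M) above the reactant at its lowest located minimum at ωB97M-V/def2-TZVP//B3LYP-D3(BJ)/def2-SVP in the gas phase that comes to 23.1 kcal/mol. The treatment after Grimme there yields a barrier in free energy (low modes after Grimme, 1 M) above the reactant at its lowest located minimum at ωB97M-V/def2-TZVP//B3LYP-D3(BJ)/def2-SVP in the gas phase that comes to 22.9 kcal/mol.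

Next, keep the geometries and vary the method. The barrier in electronic energy above the reactant at its lowest located minimum in the gas phase, always with the saddle point and the minima on both sides as optimised at B3LYP-D3(BJ)/def2-SVP, comes to 24.8 kcal/mol at B3LYP-D3(BJ)/def2-SVP, 22.3 kcal/mol at B3LYP/6-31G(d), 24.3 kcal/mol at ωB97X-D/6-311+G(d,p) and 22.6 kcal/mol at ωB97M-V/def2-TZVP. Two of these alternatives can also be read as shifts. Set against B3LYP-D3(BJ)/def2-SVP, B3LYP/6-31G(d)//B3LYP-D3(BJ)/def2-SVP lowers the barrier, counted from the reactant at its lowest located minimum, by 2.5 kcal/mol, both in electronic energy in the gas phase. Set against B3LYP-D3(BJ)/def2-SVP, ωB97X-D/6-311+G(d,p)//B3LYP-D3(BJ)/def2-SVP moves the barrier, counted from the reactant at its lowest located minimum, by 0.5 kcal/mol, which counts as about the same, both in electronic energy in the gas phase.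

Last comes the surrounding medium, taken one solvent at a time. Going from the gas phase to a conductor-like polarizable continuum model of toluene at B3LYP-D3(BJ)/def2-SVP, in electronic energy, moves the barrier, counted from the reactant at its lowest located minimum, by 0.2 kcal/mol, which counts as about the same, while going from the gas phase to the SMD (solvation model based on density) continuum model of toluene at B3LYP-D3(BJ)/def2-SVP, in electronic energy, moves the barrier, counted from the reactant at its lowest located minimum, by 0.9 kcal/mol, which counts as about the same. For the second solvent, going from the gas phase to a conductor-like polarizable continuum model of acetonitrile at B3LYP-D3(BJ)/def2-SVP, in electronic energy, moves the barrier, counted from the reactant at its lowest located minimum, by 0.4 kcal/mol, which counts as about the same, while going from the gas phase to the SMD (solvation model based on density) continuum model of acetonitrile at B3LYP-D3(BJ)/def2-SVP, in electronic energy, lowers the barrier, counted from the reactant at its lowest located minimum, by 1.2 kcal/mol.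

That leaves the place where the step leads. The path ends with a reaction energy of 1.7 kcal/mol in electronic energy between the minima at the two ends of the path at ωB97M-V/def2-TZVP//B3LYP-D3(BJ)/def2-SVP in the gas phase. The geometry's own method gives a reaction energy of 8.0 kcal/mol in electronic energy between the minima at the two ends of the path at B3LYP-D3(BJ)/def2-SVP in the gas phase. The two molecules taken apart show a reaction energy of 1.7 kcal/mol in electronic energy between the separate, relaxed molecules of the two sides at ωB97M-V/def2-TZVP//B3LYP-D3(BJ)/def2-SVP in the gas phase. The blind forecast of 1.0 kcal/mol for the reaction energy in electronic energy between the separate, relaxed molecules of the two sides at ωB97M-V/def2-TZVP//B3LYP-D3(BJ)/def2-SVP in the gas phase came out 0.7 kcal/mol too low, which counts as a hit.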